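The bonds that have to be made and broken, each between named atoms, are those of `[H]/N=[C:5](/C)[O:1][CH2:4]C>>C[CH:4]=[O:1].[H]/N=[CH:5]/C`. This step is classed by the bonds that change in it: a carbon-hydrogen bond forms, a carbon-hydrogen bond breaks, a carbon-oxygen bond breaks and a carbon-oxygen single bond becomes a double bond; the other members are steps that start from one molecule, taken from two public data sets and computed anew, that share this pattern. The class takes in which changing bonds share an atom and leaves out all else in a structure; in size the members go up to 9 non-hydrogen atoms. The reactant is ethyl acetimidate. C5 is the carbon of its imidate group: it carries a methyl group, a double bond to a nitrogen with one hydrogen, and a single bond to O1. O1 links C5 to C4, the methylene carbon of the ethyl group, and C4 carries that group's methyl, H4 and one further hydrogen. The four reacting atoms are C5, O1, C4 and H4, and each stands in two of the changing bonds. The C4-H4 bond breaks and the C5-H4 bond forms, the C5-O1 bond breaks, and C4-O1 rises to a double bond. At the saddle point the reacting atoms form a ring of four atoms. The one molecule parts into two: in acetaldehyde, C4 now bears one hydrogen and the double bond to O1; in ethanimine, C5 now bears the former H4 in place of O1. On geometries from B3LYP-D3(BJ)/def2-SVP throughout: electronic energies in the gas phase, with barriers from the minimum at the reactant end of the path. This step's barrier reads 82.8 kcal/mol at B3LYP-D3(BJ)/def2-SVP and 85.8 kcal/mol at ωB97M-V/def2-TZVP, a move by +3.0 kcal/mol. That move has a median of +2.5 kcal/mol in its class (64 steps computed alike) and runs from +1.3 kcal/mol to +4.9 kcal/mol in eight of ten: this step lies inside that span. What to allow for on a next step of this class computed alike: 2.4 kcal/mol around the barrier at B3LYP-D3(BJ)/def2-SVP with the class's median added, as in eight of ten or more of these steps. This step's own barriers, 82.8 kcal/mol at B3LYP-D3(BJ)/def2-SVP and 85.8 kcal/mol at ωB97M-V/def2-TZVP, differ by 3.0 kcal/mol; with the median added the sum reads 85.3 kcal/mol and misses by 0.5 kcal/mol: within the allowance. This step belongs to the 64 steps counted.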